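Take the reactant end of the path, where every bond still stands as drawn on the left of this scheme: `C[C@@:4]1(c2ccncc2)[CH2:8][C:3](=O)[O:5]1>>C[C:4](c1ccncc1)=[CH2:8].O=[C:3]=[O:5]`. As drawn, from left to right, this step is a loss of carbon dioxide from a beta-lactone ([2+2] cycloreversion to an alkene).

The reactant is built around a four-membered ring of three carbons and one oxygen, and a pyridine ring is attached to it as a substituent. Walk round the small ring by its labels. C4 is joined to O5 and to C8. C8 is a methylene carbon with two hydrogens, and it is joined on to C3. C3 is the carbonyl carbon: it bears a doubly bonded oxygen that carries no label, and it is joined to O5, which closes the circuit back to C4. So O5 and C3 belong to an ester group, tied into the ring through C4 on the oxygen side and through C8 on the carbonyl side.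

Now the groups at these atoms. C4 bears a methyl group and the pyridine ring, linked through the ring carbon opposite the pyridine nitrogen, and it has no hydrogen. With O5 and C8 that gives C4 four different groups, so C4 is a stereocentre in the reactant. C3 has no hydrogen either. C8 bears its two hydrogens and nothing else. The pyridine nitrogen is bonded to none of the labelled atoms.

Two bonds break in this step: C8-C3 and C4-O5. They lie on opposite sides of the small ring and share no atom. C8-C4 rises to a double bond, and O5-C3 rises to a double bond. One molecule thus gives two. The first product is an alkene: C4 keeps its methyl group and the pyridine ring, and C8 is now its terminal methylene, so C4 is no longer a stereocentre. The second product is carbon dioxide, with C3 at its centre, flanked by O5 and the former carbonyl oxygen. No hydrogen changes its place in the step.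

How far a bond has come means the share that it has made of its change in Wiberg bond order between the path's two ends; energies are electronic, at B3LYP-D3(BJ)/def2-SVP, in the gas phase, counted from the minimum at the reactant end of the path. 33.8 kcal/mol is the barrier, -14.3 kcal/mol the reaction energy. The saddle point has C8-C3 at 1.74 Å (bond order 0.61) and C4-O5 at 2.21 Å (bond order 0.16). There the two breaking bonds have come 58% of their way on the mean; in its class, 142 steps computed alike, the median is 59% and eight of ten lie between 57% and 60%: this step lies at the lower edge of that span, within a point of its end. Halved at the median of their reaction energies, -14.7 kcal/mol, these steps show a median of 59% at the saddle points of the more downhill half and of 59% in the other half: within a point of each other: in this class the two halves do not part; this step is of the less downhill half. Three classes, computed alike and ordered by their median reaction energies, each with that median and, behind it, the median of how far the bonds have come at its saddle points: 222 steps of the kind a diimide reduction of an alkene: -71.4 kcal/mol, 21%; this step's own class, 142 steps: -14.7 kcal/mol, 59%; 409 steps of the kind a retro-hetero-Diels-Alder loss of carbon dioxide from a 3,6-dihydro-2-pyranone to a diene: -0.4 kcal/mol, 53%. In 0 of every 100 steps of this step's class the bond that stands in C8-C3's place is further along at the saddle point than the one in C4-O5's, in 98 the other way round; in 2 the two are level or no call can be made; in this step C4-O5 is the further along. Eight of ten or more of the steps of this step's class keep within 2 points of its median; allow for as much on a next step of the class.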